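Bonds to make, as drawn in `C/[N:1]=[N+:7](\C)[N-:6]C(=O)C(F)(F)F.c1coc([C:5]#[CH:3])n1>>C[N:1]1[N:7](C)[N:6](C(=O)C(F)(F)F)[C:5](c2ncco2)=[CH:3]1`: N1-C3 and N6-C5; bonds to break outright: none. As drawn, from left to right, this step is a 1,3-dipolar cycloaddition of an azimine to an alkyne. The azimine on the left is an open chain of three nitrogens, N1, N7 and N6. N1 carries a methyl group and is joined by a double bond to N7, which carries a methyl group of its own and a formal plus charge. N6 is joined to N7 by a single bond, carries a formal minus charge and bears a trifluoroacetyl group through its carbonyl carbon. The partner is an alkyne with a triple bond between C3 and C5. C3 is the open end of the alkyne and bears one hydrogen. C5 is joined to an oxazole ring at the ring carbon that lies between the ring oxygen and the ring nitrogen. On the right stands one neutral molecule, `C[N:1]1[CH:3]=[C:5](c2ncco2)[N:6](C(=O)C(F)(F)F)[N:7]1C`. N1-C3 ties the methylated end of the nitrogen chain to the alkyne carbon with the hydrogen, and N6-C5 ties the acylated end to the carbon with the oxazole. The new ring has five members: N1, N7, N6, C5 and C3. N1-N7 drops to a single bond, and C3-C5 goes from a triple bond to a double bond. The formal charges on N7 and N6 are gone. The energies are electronic, in the gas phase; the geometries come from B3LYP-D3(BJ)/def2-SVP and stay the same at both levels; a reaction energy is the difference between the separate, relaxed molecules of the two sides. This step's reaction energy reads -66.9 kcal/mol at B3LYP-D3(BJ)/def2-SVP and -55.3 kcal/mol at B3LYP-D3(BJ)/def2-TZVP; that is a shift of +11.6 kcal/mol. For this class (413 counted steps), the median shift is +9.5 kcal/mol and eight of ten fall between +7.8 kcal/mol and +11.4 kcal/mol; among those counted, this step lies over that span. For a further step of this class, add 9.5 kcal/mol to the value at B3LYP-D3(BJ)/def2-SVP, and the result estimates that step's reaction energy at B3LYP-D3(BJ)/def2-TZVP; 1.9 kcal/mol is the margin, that span's farthest reach from its median; that margin is on the change of level alone. For this step the rule yields -66.9 kcal/mol plus 9.5 kcal/mol, that is -57.4 kcal/mol; the calculation at B3LYP-D3(BJ)/def2-TZVP has -55.3 kcal/mol, a gap of 2.1 kcal/mol, outside the margin.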